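Both members share one skeleton, read here from `C/[N:5]=[C:6](\N)[CH:7](N)[C:8]#N` for the methyl member and `N#[C:8][CH:7](N)/[C:6](N)=[N:5]/N` for the amino member. The saturated carbon C7 bears an amino group, a hydrogen and the cyano carbon C8. Its neighbour C6 bears a second amino group and is doubly bonded to N5. In the products, `C[N:5]([C:8]#N)/[C:6](N)=[CH:7]\N` and `N#[C:8][N:5](N)/[C:6](N)=[CH:7]\N`, the cyano group sits on N5. Between the two drawings N5-C8 forms and C7-C8 breaks. C7-C6 rises to a double bond, and C6-N5 drops to a single bond. The reacting atoms N5, C6, C7 and C8 make a ring of four atoms at the transition state. The one change in the pair is the group on N5, methyl or amino, and it sits directly on an atom that gains a bond.

The forecaster pictured N5 as the nucleophile that attacks C8 and takes on partial positive character at the transition state. The forecaster reasoned that a lone pair on the neighbouring amino nitrogen should make the N5 lone pair a better donor, and that it could also stabilise the developing positive charge. A methyl group was expected to offer only weak donation and no lone-pair support. The forecaster thought that the inductive pull of the amino nitrogen would temper this advantage. The amino member was expected to have the lower barrier.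

For the energies one convention applies: unless something else is named, an energy here is an electronic energy at B3LYP-D3/TZVP in the gas phase, and a barrier is counted from the reactant as the data set optimised it on its own. The energies are the RGD1 data set's own, at B3LYP-D3/TZVP; the set assigned each saddle point to its reaction with a trained classifier and reports no path followed from any of them at a DFT level; bond orders and charges are ours, at B3LYP-D3(BJ)/def2-SVP on the data set's geometries. For the two barriers the calculation finds that the barrier in electronic energy at B3LYP-D3/TZVP in the gas phase (above the reactant as the data set optimised it on its own) of the amino member and that of the methyl member lie 0.0 kcal/mol apart, which counts as about the same. On the two barriers side by side: the blind forecast that the amino member would have the lower barrier does not hold: the barrier in electronic energy at B3LYP-D3/TZVP in the gas phase (above the reactant as the data set optimised it on its own) for the methyl member, 62.2 kcal/mol, and that for the amino member, 62.2 kcal/mol, are about the same.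

The group stands on N5. The bond to ask about next is N5-C8, and then its counterpart C7-C8. For this purpose, by bond order is meant the Wiberg bond order in the IAO basis, at B3LYP-D3(BJ)/def2-SVP on the data set's geometries. Set side by side at the saddle point, the two members are about the same in the mean share of their change in bond order that the two forming and breaking bonds have made, the share of its change in bond order that N5-C8 has made, the share of its change in bond order that C7-C8 has made and the synchronicity, all at the transition state. On the position of the saddle point, the calculation finds that the transition state is late in both members. Next comes the product side. There the calculation gives a reaction energy for the methyl member of 11.8 kcal/mol in electronic energy at B3LYP-D3/TZVP in the gas phase (between the molecules of the two sides, each as the data set optimised it on its own). It gives a reaction energy for the amino member of 18.1 kcal/mol in electronic energy at B3LYP-D3/TZVP in the gas phase (between the molecules of the two sides, each as the data set optimised it on its own). For the pair, the calculation finds that the reaction energy in electronic energy at B3LYP-D3/TZVP in the gas phase (between the molecules of the two sides, each as the data set optimised it on its own) for the methyl member, 11.8 kcal/mol, is lower than that for the amino member, 18.1 kcal/mol.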